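`Cc1cc(=O)[nH]c2nnc(C[C:4](c3ccccc3)=[O:2])n12.[IrH+:1]<-1<-2<-3<-4<-5([N:5](S(=O)(C)=O)CC[NH2:6]5)<-[cH]5[cH]4[cH]3[cH-]2[cH]51`

The organic partner is a phenyl ketone whose carbonyl carbon C4 is also bonded to a methylene group, and that methylene group joins the triazole ring of a fused triazolopyrimidinone. The bicycle pairs a five-membered ring with a six-membered ring, shares a nitrogen at the fusion, and bears a methyl group, a ring carbonyl group and a hydrogen on a ring nitrogen in its six-membered half. The triazolopyrimidinone ketone and its iridium partner appear in this step: `Cc1cc(=O)[nH]c2nnc(C[C:4](c3ccccc3)=[O:2])n12.[IrH+:1]<-1<-2<-3<-4<-5([N:5](S(=O)(C)=O)CC[NH2:6]5)<-[cH]5[cH]4[cH]3[cH-]2[cH]51>>Cc1cc(=O)[nH]c2nnc(C[C@@H:4](c3ccccc3)[OH:2])n12.[Ir+:1]<-1<-2<-3<-45(<-[cH]6[cH]4[cH]1[cH]2[cH-]63)[NH:6]CC[N:5]5S(=O)(=O)C`. The labelled carbonyl group, O2 and C4, stands between the phenyl ring and the methylene group, while the ring carbonyl group of the bicycle stays as drawn on both sides. The step is the reduction of a carbonyl group by an iridium hydride and the amine bound beside it. At the start Ir1 holds cyclopentadienyl and a mesylated ethylenediamine. A neural network potential named OrbMol v2 yielded the energies and structures. The diamine forms a five-membered ring with the metal through N5 and N6; N5 holds the sulfonyl group, N6 holds H6 along with a second hydrogen, and H1 sits directly on Ir1. The whole is neutral, as the charges drawn on the metal and on its ring cancel. By the drawing, C4-H1 and O2-H6 form while Ir1-H1 and N6-H6 break. In the product half of the drawing, C4 holds the phenyl ring, the methylene group, the former H1 and the hydroxyl oxygen O2, with its configuration drawn, and N6 keeps its remaining hydrogen. At the start and at the end the two molecules form a single complex.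

The drawing leaves several matters open. How far has H1 travelled from Ir1 to C4 at the saddle point? Do Ir1, H1 and C4 stand in line there? How far has H6 left N6 by then? How much of the carbonyl bond has gone over to a single bond? Does the diamine draw in towards Ir1 as the hydride departs? And how much energy separates the three points?

The hydride comes into view along its path. Ir1-H1 is 1.60 Å in the first minimum and 1.91 Å at the transition state. At the saddle point C4-H1 is 1.22 Å, in the second minimum 1.10 Å. At the saddle point the angle Ir1-H1-C4 comes to 156°. The other hydrogen has its own path. N6-H6 runs from 1.02 Å in the first minimum to 1.08 Å at the saddle. O2-H6 is 0.99 Å in the second minimum. The saddle-point length of O2-H6 is left out, as the method fixes it less well. Around these hydrogens the heavy atoms adjust as well. O2-C4 is 1.22 Å in the first minimum, 1.31 Å in the transition structure and 1.41 Å in the second minimum. At the transition state Ir1-N6 comes to 2.11 Å; it is 2.14 Å in the first minimum and 1.99 Å in the second minimum. Ir1-N5 passes from 2.09 Å through 2.05 Å at the saddle point to 1.98 Å.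

OrbMol v2 approximates ωB97M-V/def2-TZVPD; a small network taught at this level on similar steps corrected its electronic energies. Electronic energies include no zero-point energy, and a hydrogen moves in this step. Energies are gas-phase electronic energy, measured from the first minimum. The step has a 16.7 kcal/mol barrier. Just one starting arrangement and conformer of the partners was followed. Counted from the start, the final form is 4.2 kcal/mol higher. The second minimum faces a return barrier of 12.5 kcal/mol. Only this one step of the cycle was computed.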